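Let us start with the bonds that change on this drawing: `CC[C:3]#[N+:2][O-:5].CS(=O)(=O)/[N:8]=[CH:4]/C>>CC[C:3]1=[N:2][O:5][C@H:4](C)[N:8]1S(C)(=O)=O`. Two bonds form, C3-N8 and O5-C4. C3 is the carbon that carries the ethyl group, and N8 is the nitrogen that carries the methylsulfonyl group. O5 is the oxygen on N2, and C4 is the carbon that carries the methyl group. In the right-hand reactant, N8-C4 drops to a single bond. In the left-hand reactant, C3-N2 is drawn triple, and in the product it is drawn double. The step drawn here, read from left to right, is a 1,3-dipolar cycloaddition of a nitrile oxide to an imine.

At the saddle point the reacting atoms form a ring of five atoms. We have that saddle point and the minima on both sides optimised at B3LYP-D3(BJ)/def2-SVP, and every other level on our board is a single point on those same geometries. Our questions are plain. What does going to another level do to the barrier? What does the dispersion term do to it? How high is the barrier at each level? And how does the count look from the complex of the two molecules?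

Unless something else is named, barriers are counted from the separated molecules and given in electronic energy, in the gas phase, at B3LYP-D3(BJ)/def2-SVP. We take the shifts ahead of the barriers themselves, one at a time. Set against B3LYP-D3(BJ)/def2-SVP, B3LYP/6-31G(d)//B3LYP-D3(BJ)/def2-SVP raises the barrier, counted from the separated molecules, by 9.5 kcal/mol; both barriers are in electronic energy in the gas phase. Now we turn to the dispersion term, which has a line of its own on the board. At B3LYP-D3(BJ)/def2-SVP, in electronic energy, the D3(BJ) dispersion term lowers the barrier, counted from the separated molecules, by 9.0 kcal/mol. With both shifts written down, we come to the barriers, in the same order of levels. Level after level on the same structures (the saddle point and the minima on both sides, from B3LYP-D3(BJ)/def2-SVP), the barrier in electronic energy above the separated molecules in the gas phase reads 1.5 kcal/mol at B3LYP-D3(BJ)/def2-SVP, 11.0 kcal/mol at B3LYP/6-31G(d) and 10.5 kcal/mol at B3LYP/def2-SVP.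

There is a second starting point to write down, the complex of the two molecules. For that zero we have a 16.6 kcal/mol barrier at B3LYP-D3(BJ)/def2-SVP in the gas phase, in electronic energy, above the complex of the two partners. Counted from the complex of the two partners the barrier in electronic energy at B3LYP-D3(BJ)/def2-SVP in the gas phase is 15.1 kcal/mol higher than counted from the separated molecules. Keep basis-set superposition in mind: with a double-zeta basis, partners that sit close use each other's basis functions, so the complex and the saddle point both come out a few kcal/mol too low relative to the separated molecules.

What about the two ends of the step, the product set against the reactants? The calculation has a reaction energy of -41.4 kcal/mol at B3LYP-D3(BJ)/def2-SVP in the gas phase, in electronic energy, between the separate, relaxed molecules of the two sides. On the same structures we then write a reaction energy of -31.3 kcal/mol at B3LYP/6-31G(d)//B3LYP-D3(BJ)/def2-SVP in the gas phase, in electronic energy, between the separate, relaxed molecules of the two sides. The last entry on the board is a reaction energy of -31.7 kcal/mol at B3LYP/def2-SVP//B3LYP-D3(BJ)/def2-SVP in the gas phase, in electronic energy, between the separate, relaxed molecules of the two sides.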